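Which groups sit on the reacting atoms, and which sit next to them? The step as drawn is `Clc1ccc[c:7]([N+:1]#[C-:3])c1>>Clc1ccc[c:7]([C:3]#[N:1])c1`. On the left, the ring carbon C7 carries an isocyano group through its nitrogen, N1. N1 bears a formal plus charge and the terminal carbon C3 a formal minus charge, a triple bond joins the two, and C3 carries nothing else. The two ring neighbours of C7 each bear a hydrogen. Reading round the ring from C7, one direction gives a ring carbon with a hydrogen and then the carbon with the chlorine. The other direction gives three ring carbons with hydrogens and then that same carbon. The chlorine therefore stands meta to C7, and no substituent stands directly beside it.

What has to change? On the right, C3 is bonded to the ring and N1 is the terminal atom of a cyano group. C7-C3 forms and C7-N1 breaks, so C7 gains one bond and loses another in the same step. The triple bond between the two atoms of the group is drawn on both sides, and the formal charges of the left-hand structure are absent on the right.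

What stays as it was? The six-membered aromatic carbon ring, its four hydrogens and its chlorine appear unchanged on both sides of the arrow. Nothing enters from outside and nothing leaves, so reactant and product are isomers. At each end of the arrow the two-atom group is attached to C7: through N1 on the left, through C3 on the right.

How high is the barrier to this exchange of ends?

No structure was relaxed in a solvent: each number there rests on single points at the gas-phase geometries and is set against the gas phase; energies are electronic, at B3LYP-D3(BJ)/def2-SVP, the barrier counted from the minimum at the reactant end of the path; 0.5 kcal/mol or less counts as about the same. For this exchange of ends, the calculation finds a barrier of 42.3 kcal/mol in the gas phase.

In acetonitrile the conductor-like model raises the barrier by 0.4 kcal/mol and SMD lowers it by 0.4 kcal/mol: both count as about the same as in the gas phase. In toluene the conductor-like model raises the barrier by 0.2 kcal/mol and SMD lowers it by 0.3 kcal/mol: both count as about the same as in the gas phase. In the conductor-like model the barrier comes out about the same in acetonitrile and in toluene: 0.2 kcal/mol apart.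

By charge is meant the IAO charge. The labelled atoms are the ring carbon C7 and the nitrogen N1 and carbon C3 of the isocyano group as drawn, and at them C7-C3 forms and C7-N1 breaks. The labelled atoms bear about as much charge, whatever its sign, at the transition state as at the reactant end of the path. Of every 100 steps computed alike whose labelled atoms bear about as much charge, signs aside, at the transition state, acetonitrile in the conductor-like model lowers the barrier in 51, leaves it about the same in 33 and raises it in 16: this step is one of the 33 with about the same barrier; in SMD acetonitrile leaves this step's barrier about the same.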